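Two bonds have to be made in `c1ccc([N+:9](=[CH2:5])[O-:3])cc1.CS[C:1]#[C:8]C>>CS[C:1]1=[C:8](C)[CH2:5][N:9](c2ccccc2)[O:3]1`: C5-C8 and O3-C1. As drawn, from left to right, this step is a 1,3-dipolar cycloaddition of a nitrone to an alkyne. Read from the structures, C5 is the methylene carbon of the nitrone, doubly bonded to N9. N9 also carries the phenyl group and O3, with a positive formal charge on N9 and a negative one on O3. In the alkyne, C1 bears the methylthio group, C8 bears the methyl group, and a triple bond joins the two carbons. The methylene carbon C5 has to meet C8, and O3 has to meet C1. No bond is drawn as broken outright: C5-N9 drops to a single bond, and C8-C1, triple on the left, is drawn double on the right. The new ring holds O3, N9, C5, C8 and C1, with the methylthio group still on C1 and the methyl group still on C8.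

At the saddle point the reacting atoms form a ring of five atoms. That saddle point and the minima on both sides were optimised at B3LYP-D3(BJ)/def2-SVP, and every other level named here is a single point on those structures. How far does the barrier shift from one level to another? How high is it at each of them? And what energy separates the two sides of the step?

the level is B3LYP-D3(BJ)/def2-SVP in the gas phase, the energies are given in electronic energy and a barrier is counted from the separated molecules, unless something else is named. The dispersion term comes up at once: at B3LYP-D3(BJ)/def2-SVP, in electronic energy, the D3(BJ) dispersion term lowers the barrier, counted from the separated molecules, by 8.3 kcal/mol. Turning to another basis set, going from B3LYP-D3(BJ)/def2-SVP to B3LYP-D3(BJ)/6-31G(d)//B3LYP-D3(BJ)/def2-SVP, in electronic energy in the gas phase, moves the barrier, counted from the separated molecules, by 0.2 kcal/mol: the two values count as about the same. With the basis set kept and another functional in place, going from B3LYP-D3(BJ)/def2-SVP to PBE0-D3(BJ)/def2-SVP//B3LYP-D3(BJ)/def2-SVP, in electronic energy in the gas phase, moves the barrier, counted from the separated molecules, by 0.8 kcal/mol: the two values count as about the same. Functional and basis set both change in the remaining case, where going from B3LYP-D3(BJ)/def2-SVP to ωB97M-V/def2-TZVP//B3LYP-D3(BJ)/def2-SVP, in electronic energy in the gas phase, raises the barrier, counted from the separated molecules, by 5.8 kcal/mol.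

The barriers themselves come in the same order. The calculation starts from a barrier of 5.2 kcal/mol above the separated molecules, in electronic energy at B3LYP-D3(BJ)/def2-SVP in the gas phase. The same saddle point then carries a barrier of 13.5 kcal/mol above the separated molecules, in electronic energy at B3LYP/def2-SVP//B3LYP-D3(BJ)/def2-SVP in the gas phase. The change of basis set brings a barrier of 5.0 kcal/mol above the separated molecules, in electronic energy at B3LYP-D3(BJ)/6-31G(d)//B3LYP-D3(BJ)/def2-SVP in the gas phase. Next stands a barrier of 4.4 kcal/mol above the separated molecules, in electronic energy at PBE0-D3(BJ)/def2-SVP//B3LYP-D3(BJ)/def2-SVP in the gas phase. The remaining entry is a barrier of 11.0 kcal/mol above the separated molecules, in electronic energy at ωB97M-V/def2-TZVP//B3LYP-D3(BJ)/def2-SVP in the gas phase.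

Now the whole step, from the two reactants to the ring. The computed starting value is a reaction energy that comes to -53.3 kcal/mol between the separate, relaxed molecules of the two sides, in electronic energy at B3LYP-D3(BJ)/def2-SVP in the gas phase. The same minima carry a reaction energy that comes to -45.3 kcal/mol between the separate, relaxed molecules of the two sides, in electronic energy at B3LYP/def2-SVP//B3LYP-D3(BJ)/def2-SVP in the gas phase. The change of basis set brings a reaction energy that comes to -54.2 kcal/mol between the separate, relaxed molecules of the two sides, in electronic energy at B3LYP-D3(BJ)/6-31G(d)//B3LYP-D3(BJ)/def2-SVP in the gas phase. Next stands a reaction energy that comes to -61.0 kcal/mol between the separate, relaxed molecules of the two sides, in electronic energy at PBE0-D3(BJ)/def2-SVP//B3LYP-D3(BJ)/def2-SVP in the gas phase. The step closes with a reaction energy that comes to -53.3 kcal/mol between the separate, relaxed molecules of the two sides, in electronic energy at ωB97M-V/def2-TZVP//B3LYP-D3(BJ)/def2-SVP in the gas phase.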